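Bonds to make and break in `O=[C:8]([CH:6]=[N+:7]=[N-:4])[CH2:5]c1ccccn1>>[N:4]#[N:7].O=[C:8]=[CH:6][CH2:5]c1ccccn1`: C5-C6 forms, C5-C8 and C6-N7 break. The step drawn here, read from left to right, is a Wolff rearrangement. The left side is one molecule, a diazo ketone. Its carbonyl carbon C8 is bonded to C6 and to the methylene carbon C5. C6 carries one hydrogen and the diazo group, whose inner nitrogen N7 has the formal plus charge and whose terminal nitrogen N4 has the formal minus charge. C5 carries a pyridine ring, attached through the ring carbon next to the ring nitrogen. The right side is two molecules: dinitrogen and a ketene. N7 and N4 make up the dinitrogen: with C6-N7 gone, N7-N4, drawn double on the left, is a triple bond, and neither nitrogen has a formal charge. The new bond C5-C6 puts the methylene carbon on the carbon that held the diazo group. C8 has lost C5 and has C6 as its one carbon neighbour, and C8-C6 rises to a double bond. The ketene has C8 as the central atom of its carbon-carbon-oxygen chain, doubly bonded on both sides. In this class one molecule becomes two; the level is B3LYP-D3(BJ)/def2-SVP in the gas phase, for geometries and harmonic frequencies too; a reaction energy here is the product side's energy less the reactant side's, taken between the separate, relaxed molecules of the two sides; free energies are for ideal gases at 298.15 K, each species at 1 atm. A correction of -13.4 kcal/mol leads from this step's reaction energy of -19.5 kcal/mol in electronic energy to -32.9 kcal/mol in free energy. The entropy term alone comes to -11.4 kcal/mol: two molecules move and turn freely where one did, and what was vibration is now free motion; the remaining -2.0 kcal/mol of the correction comes from zero-point energy and thermal enthalpy. Over all 8,144 computed steps in which one molecule becomes two, whatever their class, none larger than 24 non-hydrogen atoms, -15.1 kcal/mol is the median correction, and from -17.1 kcal/mol to -13.3 kcal/mol lie four in five; so a step of no known class is estimated by its electronic reaction energy less 15.1 kcal/mol, with 2.0 kcal/mol as the margin. The margin is too narrow for some kinds of splitting, though, which take off about 18 kcal/mol. Within the class, over 110 counted steps, the correction has its median at -12.7 kcal/mol; -13.3 kcal/mol to -12.1 kcal/mol holds four of five; the step told here stands under that range. The reaction energy in free energy of a further step of this class is estimated by its electronic reaction energy less 12.7 kcal/mol, the margin being 0.6 kcal/mol, as far as that range reaches from the median; a margin here is on the correction alone, not on the reaction energy's own accuracy. Here the rule by the count of molecules yields -34.6 kcal/mol and the calculation -32.9 kcal/mol: a gap of 1.7 kcal/mol, inside that rule's margin of 2.0 kcal/mol. Worked with the class's median, -19.5 kcal/mol less 12.7 kcal/mol comes to -32.2 kcal/mol, 0.7 kcal/mol from the computed -32.9 kcal/mol, outside the class's margin of 0.6 kcal/mol; on this step the class's rule is the closer of the two. This step's electronic reaction energy is better taken from ωB97M-V/def2-TZVP, which on the same geometries gives -31.5 kcal/mol.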